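What do the drawn structures show before any energy is asked for? In `COC(=O)[CH:9]=[N+:1]=[N-:8]` the carbon C9 carries one hydrogen and the methyl ester group, and it is joined to N1, which in turn is joined to the terminal N8. In `CC[C:4](C)=[CH2:7]` the carbon C4 bears a methyl and an ethyl group, while C7 is a plain methylene end. The product `CC[C@:4]1(C)[N:8]=[N:1][C@@H:9](C(=O)OC)[CH2:7]1` is a ring of five atoms. To reach it, C9-C7 forms and N8-C4 forms. The reacting atoms make a ring of five atoms at the saddle point, where the ester carbonyl group is s-trans to the reacting C9-N1 double bond.

How high should the climb be? The forecaster reasoned that the carbon end of the diazo ester would attack the unsubstituted alkene end, while the nitrogen end would close onto the carbon with the two alkyl groups. It thought that an ester-bearing dipole and an alkyl-bearing alkene should be a reasonably matched pair. The forecaster pictured the bond to C4 as the one that would form late, and it expected a barrier in the range usual for additions of this type. For the reaction energy the forecaster argued that two pi bonds would be traded for two sigma bonds in an easy ring, and it expected a large release of energy.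

A number means nothing until its convention is fixed: what follows is electronic energy at ωB97M-V/def2-TZVP on geometries from B3LYP-D3(BJ)/def2-SVP in the gas phase wherever nothing else is named, with each barrier counted from the separated molecules. With that settled, the saddle point stands at a barrier of 20.4 kcal/mol in electronic energy above the separated molecules at ωB97M-V/def2-TZVP//B3LYP-D3(BJ)/def2-SVP in the gas phase. The blind forecast of 15.0 kcal/mol for the barrier in electronic energy above the separated molecules at ωB97M-V/def2-TZVP//B3LYP-D3(BJ)/def2-SVP in the gas phase came out 5.4 kcal/mol too low. On the other side of the hill, the blind forecast of -36.0 kcal/mol for the reaction energy in electronic energy between the separate, relaxed molecules of the two sides at ωB97M-V/def2-TZVP//B3LYP-D3(BJ)/def2-SVP in the gas phase came out 1.4 kcal/mol too low, which counts as a hit.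

Which other numbers may be called the barrier of this same saddle point? Zero-point energy is the vibrational energy that a molecule keeps even in its lowest state. Once it is included, going from electronic energy to electronic energy with zero-point energy at B3LYP-D3(BJ)/def2-SVP in the gas phase raises the barrier, counted from the separated molecules, by 1.2 kcal/mol. What does the thermal correction do beyond that? In the calculation, going from electronic energy to enthalpy at B3LYP-D3(BJ)/def2-SVP in the gas phase moves the barrier, counted from the separated molecules, by 0.7 kcal/mol, which counts as about the same. Free energy is the next kind to ask about, and here the saddle point shows a barrier of 34.1 kcal/mol in free energy (harmonic, 1 atm) above the separated molecules at ωB97M-V/def2-TZVP//B3LYP-D3(BJ)/def2-SVP in the gas phase. How are the softest vibrations handled? With the alternative treatment one obtains a barrier of 35.0 kcal/mol in free energy (low modes after Grimme, 1 atm) above the separated molecules at ωB97M-V/def2-TZVP//B3LYP-D3(BJ)/def2-SVP in the gas phase. What remains is the standard state, and changing it leaves a barrier of 33.1 kcal/mol in free energy (low modes after Grimme, 1 M) above the separated molecules at ωB97M-V/def2-TZVP//B3LYP-D3(BJ)/def2-SVP in the gas phase.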